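Let us put on the board what the forecaster could see, and what not. It had the two drawn structures, the bonds that change, the level, the medium and the questions; it had no number from the calculation. The reactant is `C=C/C=C\[C@H](C)c1cccnc1`, the product `C/C=C\C=C(\C)c1cccnc1`, and with labels the whole step is `C[C@H:2](c1cccnc1)/[CH:3]=[CH:1]\[CH:6]=[CH2:4]>>C/[C:2](c1cccnc1)=[CH:3]/[CH:1]=[CH:6]\[CH3:4]`.

We read the drawing together. C2 is a saturated carbon that carries a methyl group, the pyridyl ring, the hydrogen H2 and the chain. The chain runs from C2 through C3, C1 and C6 to the methylene end C4. H2-C2 breaks and H2-C4 forms. In the drawing C2-C3 rises to a double bond and C3-C1 drops to a single bond. Likewise C1-C6 rises to a double bond and C6-C4 drops to a single bond. So the hydrogen goes from one end of the five-carbon chain to the other, and the two double bonds each move along by one position.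

Now the forecast. The forecaster reasoned that the cis double bond in the chain should already bring C2 and C4 near enough for H2 to bridge them. It expected that no rotation or isomerisation would be needed beforehand, but it was mistaken about rotation: such a diene rests mainly s-trans, and C4 comes near H2 only after a turn about C1-C6 to s-cis. The forecaster thought that the whole cost would lie in stretching the bond at C2 while the new bond at C4 is only partly built. For the barrier, the forecaster reasoned that the bond from the tertiary C2 to H2 should be the weakest of its kind in the molecule. It expected the trigonal character growing at C2 to be stabilised by the pyridyl ring and the methyl group. It also expected the step to be downhill, because the product would have a diene conjugated with the ring. The forecaster concluded that the barrier should sit somewhat below the usual range for shifts of this kind. For the geometry, the forecaster pictured the hydrogen roughly midway between the two carbons. It guessed the breaking bond would be a little shorter than the forming one, because the donor carbon is tertiary and the step was expected to be exothermic. For the place of the saddle point on the path, the guess was a central transition state.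

We turn to the calculation, and we start with the geometry. At the outset the optimised structure has H2-C2 measuring 1.10 Å at the reactant end of the path. At the saddle point we find H2-C2 measuring 1.45 Å at the transition state. The forecast of 1.40 Å for H2-C2 came out 0.05 Å too short, which counts as a hit. At the other end of the chain, the same structure has H2-C4 measuring 1.45 Å. For this forming bond, the forecast of 1.48 Å for H2-C4 came out 0.03 Å too long, which counts as a hit. The saddle point has a single imaginary frequency of 1535i cm-1, and within that mode H2-C2 makes up 52% of the stretching of the two forming and breaking bonds in the imaginary mode.

Next we ask how far the bonds have come, and for that we need a convention: by bond order is meant the Wiberg bond order in the IAO basis, by charge the IAO charge, at B3LYP-D3(BJ)/def2-SVP. The hydrogen sits between an H2-C2 bond order of 0.45 at the transition state and an H2-C4 bond order of 0.46. In terms of progress, H2-C2 has covered 52% of the way to its product bond order, and H2-C4 has covered 47% of the way to its product bond order. Along the carbon chain the calculation shows a C2-C3 bond order of 1.29, a C3-C1 bond order of 1.51 and a C1-C6 bond order of 1.41. The end of the chain has a C6-C4 bond order of 1.42. As for the course of the path, along the path the bonds change in one stage. On where the saddle point lies, the blind forecast that the transition state would be central holds: the transition state is central.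

What remains is the energy. Before we write one down, we fix the terms: the level is ωB97M-V/def2-TZVP//B3LYP-D3(BJ)/def2-SVP in the gas phase and the energies are given in electronic energy, unless something else is named; a barrier is counted from the minimum at the reactant end of the path. Between the two ends we obtain a reaction energy in electronic energy between the minima at the two ends of the path at ωB97M-V/def2-TZVP//B3LYP-D3(BJ)/def2-SVP in the gas phase that comes to -5.7 kcal/mol. The climb to the saddle point comes out as a 35.9 kcal/mol barrier in electronic energy above the minimum at the reactant end of the path at ωB97M-V/def2-TZVP//B3LYP-D3(BJ)/def2-SVP in the gas phase. Against that figure, the blind forecast of 31.0 kcal/mol for the barrier in electronic energy above the minimum at the reactant end of the path at ωB97M-V/def2-TZVP//B3LYP-D3(BJ)/def2-SVP in the gas phase came out 4.9 kcal/mol too low.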